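`CO[C:9]1=[C:1](O[Si](C)(C)C)[CH2:3][O:2][C:4](=O)[CH2:6]1>>CO[C:9]([C:1](O[Si](C)(C)C)=[CH2:3])=[CH2:6].O=[C:4]=[O:2]`

`CCC[C:1]1=[C:9](OC)[CH2:6][C:4](=O)[O:2][CH2:3]1>>CCC[C:1]([C:9](OC)=[CH2:6])=[CH2:3].O=[C:4]=[O:2]`

As drawn, from left to right, either reaction is a retro-hetero-Diels-Alder loss of carbon dioxide from a 3,6-dihydro-2-pyranone to a diene.

Common to the trimethylsiloxy member and the propyl member is a six-membered cyclic ester with one carbon-carbon double bond in the ring. Read round that ring, the atoms are C9, C6, C4, O2, C3 and C1: C9 and C1 share the double bond, C9 carries a methoxy group, C6 and C3 are methylene carbons, C4 is the carbonyl carbon and O2 is the ring oxygen. In both reactions C6-C4 and C3-O2 break, and no bond forms between atoms that start apart. C6-C9 rises to a double bond, C1-C3 rises to a double bond, O2-C4 rises to a double bond and C9-C1 drops to a single bond. The one group that differs stands on C1: in the trimethylsiloxy member it is attached through oxygen, in the propyl member through carbon. C1 breaks none of its own bonds, but it is an end of C9-C1 and of C1-C3, and it is next to C3, an end of the breaking C3-O2. The products are carbon dioxide, built from C4, O2 and the carbonyl oxygen, and an open-chain diene on the carbons C6, C9, C1 and C3, with the methoxy group on C9 and the varied group on C1.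

Electronic energy and the gas phase hold for every barrier here; one set of geometries, from B3LYP-D3(BJ)/def2-SVP, serves both levels; which barrier is the lower is said only for gaps over 1.0 kcal/mol; the zero of both barriers is the reactant at its lowest located minimum.

The trimethylsiloxy member comes to a barrier of 33.4 kcal/mol at B3LYP/def2-SVP, the propyl member to one of 30.1 kcal/mol: the propyl member has the lower one, by 3.3 kcal/mol.

At B3LYP-D3(BJ)/def2-SVP, the trimethylsiloxy member has a barrier of 30.3 kcal/mol and the propyl member one of 29.4 kcal/mol, a gap of 0.9 kcal/mol: too close to call.

Going from B3LYP/def2-SVP to B3LYP-D3(BJ)/def2-SVP, the barrier of the trimethylsiloxy member moves by -3.1 kcal/mol, that of the propyl member by -0.7 kcal/mol; with its sign, as the propyl member's barrier less the trimethylsiloxy member's, the gap reads -3.3 kcal/mol and then -0.9 kcal/mol: a move of 2.4 kcal/mol.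

For the 387 pairs counted in this class, which 306 reactions make up, the sizes of the moves have these medians: 0.9 kcal/mol for a barrier, 0.4 kcal/mol for a gap; for eight of ten gaps the move is 1.0 kcal/mol or less; where the gap is called at B3LYP/def2-SVP, in 253 pairs, the order holds at B3LYP-D3(BJ)/def2-SVP in 236, turns in none and is too close to call in 17; the count holds this pair too.

For a further pair of this class, take the gap at B3LYP/def2-SVP as the estimate of the gap at B3LYP-D3(BJ)/def2-SVP, usually to within 1.0 kcal/mol; the barriers themselves move at least twice as far: 0.9 kcal/mol in the median against 0.4 kcal/mol; these numbers leave aside how near either level comes to the truth.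

This pair's own move of the gap, 2.4 kcal/mol, lies beyond the 1.0 kcal/mol of eight in ten; the pair's order, called at B3LYP/def2-SVP, comes too close to call at B3LYP-D3(BJ)/def2-SVP.

How often such an estimate holds was counted on some computed cases of the class; for further cases it may hold less often.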